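When I meet a step like this one, which bonds change, and what do I allow for when I quote its barrier?

Let us begin with what is drawn at the reacting atoms in `N[CH:8](N)[NH:3][CH:7]=O>>N[C:8](N)=[NH:3].O=[CH2:7]`. C8 carries two amino groups, the hydrogen H8 and the nitrogen N3. That makes three nitrogen atoms on C8. N3 carries one hydrogen of its own and links C8 to C7. C7 is a formyl carbon: besides N3, it bears a hydrogen and a doubly bonded oxygen. The reactant is a formamide whose nitrogen bears a diaminomethyl group, an open chain with no ring as drawn. A class means here the same pattern of bonds that form, break or change their order, between the same elements; its members are steps of two public data sets, computed anew.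

Now read across the arrow. Four bonds change. H8 leaves C8 for C7: the C8-H8 bond breaks and the C7-H8 bond forms. The N3-C7 bond breaks too, and this parts the one molecule into two. The C8-N3 bond rises to a double bond. The two amino groups on C8, the oxygen on C7 and the hydrogen on N3 stand among none of the changing bonds, and no second molecule takes part. At the saddle point the reacting atoms form a ring of four atoms: C8, N3, C7 and H8. The products are guanidine, where C8 now bears a double bond to N3, and formaldehyde, where C7 now bears the former H8 in place of N3.

Gas phase, electronic energies, barriers from the minimum at the reactant end of the path; the geometries come from B3LYP-D3(BJ)/def2-SVP. This step's barrier reads 59.2 kcal/mol at M06-2X/def2-TZVP and 58.6 kcal/mol at ωB97M-V/def2-TZVP, a move by -0.6 kcal/mol. For that change the class's median is -1.1 kcal/mol over 86 steps computed alike; eight of ten lie between -2.0 kcal/mol and -0.3 kcal/mol; this step lies inside that span. The barrier at M06-2X/def2-TZVP with the class's median added came within 0.9 kcal/mol of the barrier at ωB97M-V/def2-TZVP in eight of ten or more of these steps: allow for as much on a next step of the class. This step's own sum, 58.1 kcal/mol, misses its barrier at ωB97M-V/def2-TZVP by 0.5 kcal/mol: within the allowance; with nothing added the two barriers lie 0.6 kcal/mol apart; this step is one of the 86 steps counted.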